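Question: how high is the barrier of the step below, and on which choices does the quoted number depend?

In `CC(=O)/[CH:4]=[N+:3](/C)[O-:7].C1CC1[N:9]=[CH2:8]>>CC(=O)[C@H:4]1[N:3](C)[O:7][CH2:8][N:9]1C1CC1`, C4 carries a carbonyl group and a hydrogen and is doubly bonded to N3. N3 carries a methyl group and O7, with a formal positive charge on N3 and a formal negative charge on O7. In the partner imine, N9 carries a cyclopropyl group, and C8 is a methylene end. The step drawn here, read from left to right, is a 1,3-dipolar cycloaddition of a nitrone to an imine. Two bonds form, C4-N9 and O7-C8, so a ring closes through C4, N3, O7, C8 and N9. C4-N3 drops to a single bond, and N9-C8 drops to a single bond. The transition state is the endo form, with the carbonyl group on C4 s-trans to the C4-N3 double bond and the reacting atoms in a ring of five atoms.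

Three questions are open. How high is the saddle point? From which starting point is that height counted? And what happens to the number when the structures stay and the level of theory changes?

What follows is electronic energy at ωB97M-V/def2-TZVP on geometries from B3LYP-D3(BJ)/def2-SVP in the gas phase, with each barrier counted from the separated molecules, wherever nothing else is named. The calculation gives the step a barrier of 12.6 kcal/mol at ωB97M-V/def2-TZVP//B3LYP-D3(BJ)/def2-SVP in the gas phase, in electronic energy, above the separated molecules.

Now the starting point. The two partners need not be counted as separated molecules, because they also form a complex, a minimum at the reactant end of the path. Taken from that complex, the same saddle point has a barrier of 19.2 kcal/mol at ωB97M-V/def2-TZVP//B3LYP-D3(BJ)/def2-SVP in the gas phase, in electronic energy, above the complex of the two partners. How far apart do the two zeros lie at the level of the geometries? Counted from the complex of the two partners the barrier in electronic energy at B3LYP-D3(BJ)/def2-SVP in the gas phase is 9.3 kcal/mol higher than counted from the separated molecules. Keep basis-set superposition in mind: with a double-zeta basis, partners that sit close use each other's basis functions, so the complex and the saddle point both come out a few kcal/mol too low relative to the separated molecules.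

The second question concerns the method, with the structures left untouched. Across the levels at hand, one set of structures, the saddle point and the minima on both sides as optimised at B3LYP-D3(BJ)/def2-SVP, gives a barrier in electronic energy above the separated molecules in the gas phase of 10.4 kcal/mol at B3LYP-D3(BJ)/def2-SVP, 10.7 kcal/mol at B3LYP-D3(BJ)/6-31G(d), 13.3 kcal/mol at ωB97X-D/6-311+G(d,p), 15.2 kcal/mol at ωB97X-D/def2-TZVP and 12.6 kcal/mol at ωB97M-V/def2-TZVP.

Each of these can be set against the level that produced the geometries. The first comparison stays with one functional and changes the basis set: in electronic energy in the gas phase, the change from B3LYP-D3(BJ)/def2-SVP to B3LYP-D3(BJ)/6-31G(d)//B3LYP-D3(BJ)/def2-SVP moves the barrier, counted from the separated molecules, by 0.3 kcal/mol: the two values count as about the same. A change of functional comes next: in electronic energy in the gas phase, the change from B3LYP-D3(BJ)/def2-SVP to ωB97X-D/6-311+G(d,p)//B3LYP-D3(BJ)/def2-SVP raises the barrier, counted from the separated molecules, by 2.9 kcal/mol. That functional appears with a second basis set as well: in electronic energy in the gas phase, the change from B3LYP-D3(BJ)/def2-SVP to ωB97X-D/def2-TZVP//B3LYP-D3(BJ)/def2-SVP raises the barrier, counted from the separated molecules, by 4.8 kcal/mol.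

Where does the step lead once the ring has closed?

The step has a -18.0 kcal/mol reaction energy at ωB97M-V/def2-TZVP//B3LYP-D3(BJ)/def2-SVP in the gas phase, in electronic energy, between the minima at the two ends of the path.

The same path carries a -9.6 kcal/mol reaction energy at B3LYP-D3(BJ)/def2-SVP in the gas phase, in electronic energy, between the minima at the two ends of the path.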